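In the step `N(Cc1occc1)C1=Nc2c(nc(N)n[c:8]2[O-:7])C1.[CH3:9][Br:5]>>N1c2[c:8](nc(nc2CC=1NCc1ccco1)N)[O:7][CH3:9].[Br-:5]`, O7 carries the formal negative charge and sits on C8, a carbon of a six-membered ring that holds two ring nitrogens and an amino group. One ring neighbour of C8 is a nitrogen; the other is a ring-fusion carbon, which bears the imine nitrogen of a fused five-membered ring. In the bromomethane, C9 carries three hydrogens and Br5. The change drawn is a displacement of halide from an alkyl halide by an aryloxide. One bond forms, O7-C9, and one breaks, C9-Br5. In the products, O7 links C8 to the methyl group, and Br5 stands alone as bromide.

From the structures one would expect the charge on O7 to spread into the ring, which would leave a moderately nucleophilic oxygen. The forecaster reasoned that a methyl carbon and a good bromide leaving group should ease the climb. It reasoned that charge drawn out of the ring should add to that climb. The forecaster expected a strong new carbon-oxygen bond to make the step exothermic. It expected a transition state with C9-Br5 stretched and O7-C9 long.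

In the reactant the computation returns a C9-Br5 length of 1.97 Å at the reactant end of the path, and the product has O7-C9 at 1.45 Å at the path's product end. The optimised saddle point has 2.03 Å for O7-C9 and 2.36 Å for C9-Br5 at the transition state. On the forming bond, the guess of 2.02 Å for O7-C9 is 0.01 Å shorter than the calculated value. The forecast of 2.30 Å for C9-Br5 is 0.06 Å shorter than the calculated value.

GFN2-xTB provided both the charges and the Wiberg bond orders. The saddle point carries O7-C9 with a bond order of 0.33 at the saddle and C9-Br5 with a bond order of 0.57, beside C8-O7 with a bond order of 1.41. Which partner gives up electrons? The substrate has given up charge at the saddle point, and the bromomethane has taken up charge at the saddle point.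

What remains is the height of the step. OrbMol v2 (a neural network potential) supplied geometries and energies. Values are gas-phase electronic energy, measured from the complex of both partners, unless noted. This step has a barrier of 11.3 kcal/mol. The blind forecast of 13.0 kcal/mol for the barrier lies 1.7 kcal/mol over the calculated value. A single starting conformer underlies the barrier. The potential was fitted to ωB97M-V in def2-TZVPD.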